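I start where the forecaster started. The forecaster thought of a cycloaddition in which a five-membered ring with one oxygen offers its two carbons next to that oxygen, and a carbonyl group adds across them.

Let me fix the atoms before I go on. The whole step is `COC(=O)[c:8]1o[cH:2][cH:9][cH:1]1.CC[CH:7]=[O:5]>>CC[C@H:7]1[C@H:2]2O[C@:8](C(=O)OC)([CH:1]=[CH:9]2)[O:5]1`. I need names for the two molecules: partner A is `COC(=O)[c:8]1[cH:1][cH:9][cH:2]o1`, which bears C1, C2, C8 and C9, and partner B is `CC[CH:7]=[O:5]`, which bears O5 and C7. C8 carries the methyl ester group. C2 carries only a hydrogen. C7 is the carbonyl carbon and bears the ethyl group. O5 is the carbonyl oxygen. Two bonds form, C2-C7 and C8-O5. In the product C1 and C9 share a double bond, and C7-O5 drops to a single bond. The reacting atoms make a ring of six at the transition state, and the arrangement is exo.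

Now the forecaster's reasoning on the lengths. The forecaster reasoned that the ester group pulls electron density away from C8, so that C2 should be the more nucleophilic end of the ring. It reasoned that C7 should be the electrophilic end of the carbonyl group. The forecaster concluded that the carbon-carbon contact should be the more developed one at the transition state. The carbon-oxygen contact was expected to be the longer of the two. The forecaster argued that C8 would be slow to accept O5 because C8 would become a fully substituted carbon bearing the ester.

On the height, the forecaster argued that the ring would be a reluctant partner and that a plain aliphatic aldehyde would be a poor one. It thought that the ester would work against the natural polarity of the pair. It reasoned that no catalyst and no medium would help a polarised transition state. The forecaster expected the climb to be a hard one. As for the look of the transition state, the guess was central.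

I take the geometry before the energy. The optimised saddle point has a single imaginary frequency of 498i cm-1. I look at the carbon-carbon contact, where the structure shows C2-C7 at 1.83 Å at the transition state. The forecast of 2.05 Å for C2-C7 was 0.22 Å too long. For scale, the same bond ends as C2-C7 at 1.57 Å at the product end of the path.

I move on to the other new bond. The saddle point has C8-O5 at 2.00 Å at the transition state. On this distance, the forecast of 2.35 Å for C8-O5 was 0.35 Å too long. At the end of the path I find C8-O5 at 1.44 Å at the product end of the path.

Next question: how high is the climb? I need a convention, and what follows is electronic energy at ωB97M-V/def2-TZVP on geometries from B3LYP-D3(BJ)/def2-SVP in the gas phase wherever nothing else is named, with each barrier counted from the separated molecules. I split the climb into its parts at the level of the geometry: the 31.6 kcal/mol of electronic energy to distort partner A, the 23.8 kcal/mol of electronic energy to distort partner B and the electronic interaction energy of -27.2 kcal/mol between them add up to the barrier of 28.2 kcal/mol in electronic energy above the separated molecules at B3LYP-D3(BJ)/def2-SVP in the gas phase. Between the two costs of bending, the electronic distortion energy of partner A at B3LYP-D3(BJ)/def2-SVP in the gas phase, 31.6 kcal/mol, is larger than that of partner B, 23.8 kcal/mol. With the better energies on the same geometry, the calculation gives a 28.8 kcal/mol barrier in electronic energy above the separated molecules at ωB97M-V/def2-TZVP//B3LYP-D3(BJ)/def2-SVP in the gas phase. The blind forecast of 33.0 kcal/mol for the barrier in electronic energy above the separated molecules at ωB97M-V/def2-TZVP//B3LYP-D3(BJ)/def2-SVP in the gas phase was 4.2 kcal/mol too high. The other end of the path lies at a reaction energy of 7.2 kcal/mol in electronic energy between the separate, relaxed molecules of the two sides at ωB97M-V/def2-TZVP//B3LYP-D3(BJ)/def2-SVP in the gas phase.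

Last question: how far along is the bonding at the saddle point? I need to say what I am counting: the charges are IAO charges and the bond orders are of Wiberg's kind, in the IAO basis, at B3LYP-D3(BJ)/def2-SVP. For the carbon-carbon bond, C2-C7 stands at 66% of its change in bond order at the transition state. For the carbon-oxygen bond, C8-O5 stands at 40% of its change in bond order. I commit to the mean as my measure: on average the two forming bonds stand at 53% of their change in bond order. Regarding the position of the saddle point, the blind forecast that the transition state would be central holds: the transition state is central.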